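A: Start at the reactant end, with the step as drawn: `C/[C:7]([CH3:1])=[CH:9]/[CH-:8][N+:4]#[C:3]CC#N>>C[C:7](=[CH2:1])/[CH:9]=[CH:8]\[N:4]=[CH:3]\CC#N`.

B: Read the left side for me, atom by atom.

A: C7 carries two methyl groups. C1 is the carbon of one of them, and H1 is among its hydrogens. C7 is double-bonded to C9, and C9 is joined by a single bond to C8. C8 bears the formal negative charge and is bonded to N4, which bears the formal positive charge. N4 is triple-bonded to C3, the nitrile carbon, and C3 carries a methylene group that ends in the cyano group.

B: Now the right side.

A: The former H1 sits on C3, and C1 is a methylene end. C1-C7 rises to a double bond, C7-C9 drops to a single bond, C9-C8 rises to a double bond, and N4-C3 drops to a double bond. The second methyl group stays on C7, and the cyano group stays on its methylene group.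

B: Name the bonds that form and break as drawn.

A: One bond forms, H1-C3, and one breaks, H1-C1. The chain that links the two carbons runs C1, C7, C9, C8, N4, C3, and H1 goes from one end of that chain to the other.

A: The step drawn here, read from left to right, is a [1,6] shift of hydrogen from a methyl group, cis to the dipole on the far carbon of the vinyl group, to the nitrile carbon of a C-vinyl nitrile ylide, giving a 2-azatriene.

B: Fix the ground rules for energies and bond orders.

A: The level is B3LYP-D3(BJ)/def2-SVP in the gas phase, the energies are given in electronic energy and a barrier is counted from the minimum at the reactant end of the path, unless something else is named. The bond orders are of Wiberg's kind, in the IAO basis.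

B: Where does H1 stand, between C1 and C3, near the start of the stretch in which the bonds change?

A: Once 2% of the stretch of the path in which the bonds change lies behind, the electronic energy at B3LYP-D3(BJ)/def2-SVP in the gas phase has come to 7.4 kcal/mol above the minimum at the reactant end of the path; H1-C3 measures 2.13 Å (bond order 0.05), H1-C1 measures 1.11 Å (0.90).

B: How high is the barrier of this step?

A: The calculation gives a 13.6 kcal/mol barrier at B3LYP-D3(BJ)/def2-SVP in the gas phase, in electronic energy, above the minimum at the reactant end of the path. Beside it stands a 17.1 kcal/mol barrier at ωB97M-V/def2-TZVP//B3LYP-D3(BJ)/def2-SVP in the gas phase, in electronic energy, above the minimum at the reactant end of the path. Along the path the bonds change in one stage.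

B: Where does the transition state lie?

A: 64% of the stretch of the path in which the bonds change lies before the transition state.

B: Is it early, central or late?

A: Early or late is judged here by the bond orders: on average the two forming and breaking bonds have come 43% of their way at the transition state (early under 40%, late over 60%), which makes it central; the place on the way, in per cent of the stretch, is a second measure.

B: What are the lengths and orders of H1-C3 and H1-C1 at that place?

A: Once 64% of the stretch of the path in which the bonds change lies behind, the electronic energy at B3LYP-D3(BJ)/def2-SVP in the gas phase has come to 13.6 kcal/mol above the minimum at the reactant end of the path; H1-C3 measures 1.43 Å (bond order 0.39), H1-C1 measures 1.29 Å (0.54). At 64% of that stretch the path is not yet at its end: the energy there lies 29.0 kcal/mol above the minimum at the product end of the path. The step comes out with a -15.4 kcal/mol reaction energy at B3LYP-D3(BJ)/def2-SVP in the gas phase, in electronic energy, between the minima at the two ends of the path.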